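What exactly happens when this nitrone meets this alkyne, and how high is its barrier?

Start with the atoms that react and what sits on them. The nitrone is `CC/[CH:3]=[N+:1](/C)[O-:6]`: C3 carries an ethyl group and one hydrogen and is double-bonded to N1, and N1 carries a methyl group and O6. The alkyne is `N#C[C:4]#[C:5]C#N`: C4 and C5 are joined by a triple bond, and each bears one cyano group. As drawn, the two alkyne carbons are identical. The product is `CC[C@@H:3]1[N:1](C)[O:6][C:5](C#N)=[C:4]1C#N`. As drawn, from left to right, this step is a 1,3-dipolar cycloaddition of a nitrone to an alkyne.

Now look at the formal charges. N1 bears a formal plus charge and its neighbour O6 a formal minus charge, while the alkyne is neutral as drawn. The three atoms C3, N1 and O6 are the reacting unit of the nitrone, with C3 and O6 as its two ends, and these two ends meet the two carbons of the triple bond.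

Two bonds form: C3-C4 links the nitrone carbon to one alkyne carbon, and O6-C5 links the oxygen to the other. C3-N1 drops to a single bond. C4-C5 drops to a double bond. At the saddle point the reacting atoms form a ring of five atoms.

The product holds a new five-membered ring, and its formal charges are gone. In that ring, C3 is a saturated carbon with the ethyl group and its hydrogen, drawn in one configuration, N1 is a neutral nitrogen with the methyl group, O6 is bonded to N1 and C5, and C4 and C5 each keep their cyano group on the new double bond.

Geometries from B3LYP-D3(BJ)/def2-SVP; on them electronic energies in the gas phase, barriers from the complex of the two partners. The two molecules first bind to a complex that lies 8.9 kcal/mol below them at B3LYP-D3(BJ)/def2-SVP; from the separated molecules the saddle point stands at 1.1 kcal/mol: the barriers here count from the complex, where the climb starts. The depth of the complex is no sharp number here: in a double-zeta basis close partners borrow each other's basis functions, and that lowers both the complex and the transition state by a few kcal/mol against the separated molecules. This step's barrier reads 10.0 kcal/mol at B3LYP-D3(BJ)/def2-SVP and 10.6 kcal/mol at ωB97M-V/def2-TZVP, a move by +0.6 kcal/mol. The class's own record, 230 steps computed alike: a median move of +2.4 kcal/mol, eight of ten from +0.8 kcal/mol to +3.4 kcal/mol: this step lies under the lower end of that span. Add the class's median to a barrier at B3LYP-D3(BJ)/def2-SVP: in eight of ten or more of these steps the sum lay within 1.6 kcal/mol of the barrier at ωB97M-V/def2-TZVP; on a next step of the class allow for as much. This step's own sum, 12.4 kcal/mol, misses its barrier at ωB97M-V/def2-TZVP by 1.8 kcal/mol: more than the allowance; with nothing added the two barriers lie 0.6 kcal/mol apart; this step is itself among the 230 steps counted.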